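The forecaster could see the two drawn structures, the bonds that change, and the level and medium of the calculation; it could see no energy, no length and no bond order. The reactant is `C=C(CC=O)C(C)(C)O` and the product is `C=C(CC(C)O)C(C)=O`. With labels on the reacting atoms the step reads `C=C(C[CH:1]=[O:8])[C:6](C)([OH:2])[CH3:3]>>C=C(C[CH:1]([OH:8])[CH3:3])[C:6](C)=[O:2]`. The reactant carries an aldehyde group, C1 with O8, and a tertiary alcohol, C6 with O2 and H2. A methylene group and the substituted alkene carbon link C1 to C6. In the step the methyl carbon C3 leaves C6 and is taken up by C1. C3-C6 breaks and C1-C3 forms. The hydroxyl hydrogen changes its oxygen in the same step: O2-H2 breaks and O8-H2 forms. C6-O2 rises to a double bond and C1-O8 drops to a single bond. An aldehyde and a tertiary alcohol are thus exchanged for a ketone and a secondary alcohol.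

The forecaster reasoned that passing a saturated methyl carbon between two carbon centres should be costly. It pictured the methyl group roughly midway between its two partners, and it expected weak partial bonds on both sides. The forecaster thought that no conjugation could support such a bridging carbon. The transfer of the hydrogen between the two oxygens was thought to be the easier part. On the barrier, the forecaster concluded that it should be high by the measure of ordinary thermal reactions. For the hydrogen, it reasoned that O2 would remain the more basic oxygen while it is still an alcohol oxygen. H2 was therefore expected to stand closer to O2 than to O8 at the saddle point. The forecaster judged the reaction to be near thermoneutral, and it expected a central transition state.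

The optimised saddle point is taken up next, beginning with its shape. The reacting atoms C1, C3, C6, O2, H2 and O8 form a ring of six atoms at the transition state. On the donor side of the hydrogen transfer, the optimised structures have O2-H2 at 0.97 Å at the reactant end of the path and O2-H2 at 1.12 Å at the transition state. The forecast of 1.10 Å for O2-H2 came out 0.02 Å too short, which counts as a hit. On the acceptor side the calculation finds O8-H2 at 1.29 Å, and the finished bond is O8-H2 at 0.97 Å at the product end of the path. For this second distance, the blind forecast of 1.38 Å for O8-H2 at the transition state came out 0.09 Å too long, which counts as a hit. The methyl carbon is found with C3-C6 at 2.30 Å and C1-C3 at 2.17 Å. The saddle point has a single imaginary frequency of 885i cm-1. In that mode O8-H2 makes up 53% of the stretching of the four forming and breaking bonds in the imaginary mode, and O2-H2 makes up 38% of the stretching of the four forming and breaking bonds in the imaginary mode.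

How far each bond has come is a matter of bond orders; the charges are IAO charges and the bond orders are of Wiberg's kind, in the IAO basis. Around the methyl carbon, C3-C6 has covered 64% of the way to its product bond order at the transition state, and C1-C3 has covered 41% of the way to its product bond order. For the hydrogen, O2-H2 has covered 41% of the way to its product bond order, and O8-H2 has covered 39% of the way to its product bond order. Over the whole set, the four forming and breaking bonds have made 46% of their change in bond order on average. As to the position of the saddle point on the path, the blind forecast that the transition state would be central holds: this is a central transition state. The course of the path is simple: along the path the bonds change in one stage.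

What remains is the cost of the step. Here energies are given in electronic energy at B3LYP-D3(BJ)/def2-SVP in the gas phase, unless something else is named, and a barrier is counted from the minimum at the reactant end of the path. Between the two minima the calculation gives a -7.3 kcal/mol reaction energy in electronic energy between the minima at the two ends of the path at B3LYP-D3(BJ)/def2-SVP in the gas phase. At this level and between these minima, the step is more downhill than the near-thermoneutral reaction that the forecaster expected. Reaching the six-membered saddle point takes a 62.1 kcal/mol barrier in electronic energy above the minimum at the reactant end of the path at B3LYP-D3(BJ)/def2-SVP in the gas phase. The blind forecast of 44.0 kcal/mol for the barrier in electronic energy above the minimum at the reactant end of the path at B3LYP-D3(BJ)/def2-SVP in the gas phase came out 18.1 kcal/mol too low. This step's barrier is better taken from ωB97M-V/def2-TZVP, which on the same geometries gives 69.3 kcal/mol.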